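What can be read off the drawing before any number is asked for? The reactant `C[C@H:3]1C[N:9]([CH3:4])[C:2]1=O` is a four-membered ring that holds a nitrogen, N9, and a carbonyl carbon, C2, next to each other. C3 is bonded to C2 and carries a methyl group and the hydrogen H3. N9 carries a methyl group whose carbon is C4, and H4 is one of its hydrogens. The products are `[CH2:4]=[N+:9]1C[C:3](C)=[C:2]1[O-]` and `[H][H]`. In the drawn structures C3-H3 breaks, C4-H4 breaks, and H3-H4 forms. N9-C4 rises to a double bond, C3-C2 rises to a double bond, the bond from C2 to oxygen drops to a single bond, and N9-C2 stays drawn as a single bond. The ring product is drawn with a positive nitrogen and a negative oxygen. The reacting atoms H3, C3, C2, N9, C4 and H4 make up a ring of six atoms at the transition state.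

What would one expect from this alone? The forecaster reasoned that H3 should leave like a proton, with the carbonyl oxygen expected to take up the negative charge. It reasoned that H4 should leave like a hydride, with the nitrogen lone pair expected to push in toward C4. The forecaster judged that the charge-separated four-membered ring product would be very high in energy. It reasoned that the transition state should therefore stand close to the product. The forecaster thought that the nitrogen lone pair would weaken C4-H4, so it expected C4-H4 to stretch first and C3-H3 to follow. The forecaster assumed that the two events would overlap in a passage with no resting place between them. It expected the barrier to lie somewhat above the energy of the reaction.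

What has to be fixed before the path can be followed? On the energies, unless something else is named, an energy here is an electronic energy at B3LYP-D3(BJ)/def2-SVP in the gas phase, and a barrier is counted from the minimum at the reactant end of the path. On the bonds, charges are IAO charges and bond orders are Wiberg bond orders in the IAO basis.

Where do the two hydrogens stand near the start of the stretch, and what has been paid there? The calculation gives that at 6% of the stretch of the path in which the bonds change the electronic energy at B3LYP-D3(BJ)/def2-SVP in the gas phase is 43.2 kcal/mol above the minimum at the reactant end of the path, with H3-H4 at 1.61 Å (bond order 0.04), C4-H4 at 1.23 Å (0.90), C3-H3 at 1.20 Å (0.81).

The next thing to look at is the pair of hydrogens beyond the top of the path, and what remains of their bonds to carbon. According to the calculation, at 75% of that stretch the energy is 81.9 kcal/mol, with H3-H4 at 0.81 Å (bond order 0.84), C4-H4 at 2.06 Å (0.10), C3-H3 at 1.95 Å (0.11).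

How high is the top itself? The calculation gives a barrier of 85.3 kcal/mol in electronic energy above the minimum at the reactant end of the path at B3LYP-D3(BJ)/def2-SVP in the gas phase. With the energy taken at a second level on the same geometry, it gives a barrier of 90.4 kcal/mol in electronic energy above the minimum at the reactant end of the path at ωB97M-V/def2-TZVP//B3LYP-D3(BJ)/def2-SVP in the gas phase. On the height, the blind forecast of 82.0 kcal/mol for the barrier in electronic energy above the minimum at the reactant end of the path at B3LYP-D3(BJ)/def2-SVP in the gas phase came out 3.3 kcal/mol too low.

Where on the path does the top lie? By the calculation, the transition state comes at 50% of the stretch of the path in which the bonds change. On its character, the blind forecast that the transition state would be late holds: judged by how far the bond changes have come, the transition state is late.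

Which of the two bonds from carbon to hydrogen gives way, and when? The calculation finds that C3-H3 reaches half of its change at 34% of the stretch of the path in which the bonds change, and that C4-H4 reaches half of its change at 37% of that stretch. On the sequence, the blind forecast that C4-H4 would change before C3-H3 along the path does not hold: along the path C3-H3 and C4-H4 change together.

Does the path pause anywhere between its two ends? On its shape, the forecast that the path would run in one stage holds: the path has a single stage.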